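`CCOc1ccc[n:2]c1.CO[CH2:4][Br:7]`

The ring nitrogen N2 of `CCOc1ccc[n:2]c1` has only ring neighbours, and an ethoxy group stands on a ring carbon two ring bonds away from N2. The methylene carbon C4 of `CO[CH2:4][Br:7]` carries Br7 and the oxygen of a methoxy group, and its other two positions hold hydrogen.

The step as drawn is `CCOc1ccc[n:2]c1.CO[CH2:4][Br:7]>>CCOc1ccc[n+:2]([CH2:4]OC)c1.[Br-:7]`. The N2-C4 bond forms, the C4-Br7 bond breaks, N2 ends with a formal positive charge and Br7 leaves as bromide.

As drawn, from left to right, this step is a Menshutkin-type alkylation of an azine at nitrogen by an alkyl halide.

What should these structures lead one to expect? The forecaster reasoned that the oxygen on C4 would loosen the carbon-bromine bond at the transition state. It thought that the ethoxy group would act as a mild inductive withdrawer from its ring position. The forecaster judged that N2 would stay about as nucleophilic as a plain pyridine nitrogen. One would then expect a barrier beneath that of a simple methyl bromide alkylation. The forecaster also expected a clearly energy-releasing reaction in the polar medium, with a well-solvated bromide and a cation spreading its charge over the ring and the ether oxygen, though it was mistaken about the oxygen: the ethoxy group is meta to N2 and the methoxy group lies beyond the saturated C4, so neither takes that charge by π conjugation.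

How high is the saddle point in the calculation? For everything that follows, energies are given in electronic energy at ωB97M-V/def2-TZVP//B3LYP-D3(BJ)/ma-def2-SVP (with p functions on hydrogen) in a conductor-like polarizable continuum model of acetonitrile, unless something else is named, and a barrier is counted from the separated molecules; the geometries were optimised in that medium too. The calculation finds a 5.9 kcal/mol barrier in electronic energy above the separated molecules at ωB97M-V/def2-TZVP//B3LYP-D3(BJ)/ma-def2-SVP (with p functions on hydrogen) in a conductor-like polarizable continuum model of acetonitrile. The blind forecast of 12.0 kcal/mol for the barrier in electronic energy above the separated molecules at ωB97M-V/def2-TZVP//B3LYP-D3(BJ)/ma-def2-SVP (with p functions on hydrogen) in a conductor-like polarizable continuum model of acetonitrile was 6.1 kcal/mol too high.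

What becomes of that number as terms join the bare electronic energy? With zero-point energy included, the step shows a 6.2 kcal/mol barrier in electronic energy with zero-point energy above the separated molecules at ωB97M-V/def2-TZVP//B3LYP-D3(BJ)/ma-def2-SVP (with p functions on hydrogen) in a conductor-like polarizable continuum model of acetonitrile. Enthalpy brings a 6.7 kcal/mol barrier in enthalpy above the separated molecules at ωB97M-V/def2-TZVP//B3LYP-D3(BJ)/ma-def2-SVP (with p functions on hydrogen) in a conductor-like polarizable continuum model of acetonitrile.

The free energy of activation is the gap in free energy between the saddle point and its starting point, the quantity that enters a rate constant. The harmonic treatment brings a 16.2 kcal/mol barrier in free energy (harmonic, 1 atm) above the separated molecules at ωB97M-V/def2-TZVP//B3LYP-D3(BJ)/ma-def2-SVP (with p functions on hydrogen) in a conductor-like polarizable continuum model of acetonitrile. The low modes after Grimme bring an 18.3 kcal/mol barrier in free energy (low modes after Grimme, 1 atm) above the separated molecules at ωB97M-V/def2-TZVP//B3LYP-D3(BJ)/ma-def2-SVP (with p functions on hydrogen) in a conductor-like polarizable continuum model of acetonitrile.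

Which standard state is meant is a question of its own. The harmonic treatment at the other standard state carries a 14.3 kcal/mol barrier in free energy (harmonic, 1 M) above the separated molecules at ωB97M-V/def2-TZVP//B3LYP-D3(BJ)/ma-def2-SVP (with p functions on hydrogen) in a conductor-like polarizable continuum model of acetonitrile. With the low modes after Grimme, that state carries a 16.4 kcal/mol barrier in free energy (low modes after Grimme, 1 M) above the separated molecules at ωB97M-V/def2-TZVP//B3LYP-D3(BJ)/ma-def2-SVP (with p functions on hydrogen) in a conductor-like polarizable continuum model of acetonitrile.

What do other functionals say on the same structures? On the geometries optimised at B3LYP-D3(BJ)/ma-def2-SVP (with p functions on hydrogen), the saddle point's and those of the minima on both sides, the barrier in electronic energy above the separated molecules in a conductor-like polarizable continuum model of acetonitrile comes to 2.2 kcal/mol at B3LYP-D3(BJ)/ma-def2-SVP (with p functions on hydrogen), 6.7 kcal/mol at M06-2X/def2-TZVP, 5.9 kcal/mol at PBE0-D3(BJ)/def2-TZVP and 5.9 kcal/mol at ωB97M-V/def2-TZVP.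

And how far does the continuum reach into the barrier? Going from the gas phase to a conductor-like polarizable continuum model of acetonitrile at B3LYP-D3(BJ)/ma-def2-SVP (with p functions on hydrogen), both on the geometries optimised in a conductor-like polarizable continuum model of acetonitrile, in electronic energy, lowers the barrier, counted from the separated molecules, by 6.4 kcal/mol. For comparison, going from the gas phase to a conductor-like polarizable continuum model of dichloromethane at B3LYP-D3(BJ)/ma-def2-SVP (with p functions on hydrogen), both on the geometries optimised in a conductor-like polarizable continuum model of acetonitrile, in electronic energy, lowers the barrier, counted from the separated molecules, by 5.7 kcal/mol. Going from the gas phase to a conductor-like polarizable continuum model of water at B3LYP-D3(BJ)/ma-def2-SVP (with p functions on hydrogen), both on the geometries optimised in a conductor-like polarizable continuum model of acetonitrile, in electronic energy, lowers the barrier, counted from the separated molecules, by 6.5 kcal/mol.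

Where does the step lead? The path has a reaction energy of -20.3 kcal/mol in electronic energy between the minima at the two ends of the path at ωB97M-V/def2-TZVP//B3LYP-D3(BJ)/ma-def2-SVP (with p functions on hydrogen) in a conductor-like polarizable continuum model of acetonitrile. The same path shows a reaction energy of -22.7 kcal/mol in electronic energy between the minima at the two ends of the path at B3LYP-D3(BJ)/ma-def2-SVP (with p functions on hydrogen) in a conductor-like polarizable continuum model of acetonitrile. The step also has a reaction energy of -15.9 kcal/mol in electronic energy between the separate, relaxed molecules of the two sides at ωB97M-V/def2-TZVP//B3LYP-D3(BJ)/ma-def2-SVP (with p functions on hydrogen) in a conductor-like polarizable continuum model of acetonitrile. The blind forecast of -16.0 kcal/mol for the reaction energy in electronic energy between the separate, relaxed molecules of the two sides at ωB97M-V/def2-TZVP//B3LYP-D3(BJ)/ma-def2-SVP (with p functions on hydrogen) in a conductor-like polarizable continuum model of acetonitrile was 0.1 kcal/mol too low, which counts as a hit.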